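`COC[C:7](=[O:8])[C@H:2](C)[Si:9](C)(C)C`

The bonds at stake are Si9-O8 and Si9-C2, and the drawing to read them from is `COC[C:7](=[O:8])[C@H:2](C)[Si:9](C)(C)C>>COC/[C:7]([O:8][Si:9](C)(C)C)=[CH:2]\C`. As drawn, from left to right, this step is a 1,3-shift of a silyl group from carbon to oxygen.

Left side: an open-chain ketone with C7 as its carbonyl carbon, double-bonded to O8. C7 carries a methoxymethyl group on one side and C2 on the other. C2 is a stereocentre as drawn, with four different partners: C7, a hydrogen, a methyl group and Si9. Si9 carries three methyl groups, which makes it a trimethylsilyl group sitting on carbon.

Right side: a silyl enol ether. Si9-O8 is the new bond and Si9-C2 is lost, as the silicon passes from C2 to O8. C7-O8 drops to a single bond. C2-C7 rises to a double bond. C2 now has three partners, C7, its hydrogen and its methyl group, and the stereocentre is gone. The new double bond has a defined geometry as drawn: the methyl group on C2 stands on the same side as the methoxymethyl group on C7, and the hydrogen on C2 on the same side as O8.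

Reaction energies are differences between the reactant and the product, each at its lowest located minimum; the comparison is of electronic energies in the gas phase; the geometries come from B3LYP-D3(BJ)/def2-SVP and stay the same at both levels. From M06-2X/def2-TZVP to ωB97M-V/def2-TZVP this step's reaction energy goes from -13.0 kcal/mol to -10.3 kcal/mol; the shift is +2.7 kcal/mol. For this class (203 counted steps), shifts run from +2.5 kcal/mol to +3.4 kcal/mol in eight cases of ten, with a median of +2.9 kcal/mol; this step is among those counted and lies inside that span. On a further step of the class, add 2.9 kcal/mol to the value at M06-2X/def2-TZVP, and the result estimates its reaction energy at ωB97M-V/def2-TZVP, give or take 0.5 kcal/mol, that span's farthest reach from its median; the margin tells how well the one level can stand in for the other in this class, not how accurate either is. This step by the rule: -13.0 kcal/mol plus 2.9 kcal/mol comes to -10.1 kcal/mol, against -10.3 kcal/mol at ωB97M-V/def2-TZVP; the difference, 0.2 kcal/mol, is inside the margin.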